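`C[C:1](=[O:3])[C:9](C)(C)[C:7](N)=O`

The bonds that change here lie in a ring of four atoms, C1, O3, C7 and C9, and the case is best read from that ring outward. In the reactant `C[C:1](=[O:3])[C:9](C)(C)[C:7](N)=O`, C1 is a ketone carbon, doubly bonded to O3 and carrying a methyl group. C9 is the quaternary carbon next to it, with two methyl groups. C7 is the carbon of the primary amide group, attached to C9. In the product `C[C:1]([O:3][C:7](N)=O)=[C:9](C)C`, C7 is attached to O3. Four changes are therefore needed: C7-O3 forms, C7-C9 breaks, C1-C9 rises to a double bond, and C1-O3 drops to a single bond. The whole amide group is thus found on carbon in one picture and on oxygen in the other, while its own nitrogen and carbonyl oxygen stay outside the ring.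

What do the drawn structures leave open? How close is C7 to each of its two partners at the saddle point? How much of each bond exists there? Which side does the saddle point resemble?

On the distances, the calculation gives 1.74 Å for C7-O3 and 2.14 Å for C7-C9 at the transition state. A word on definitions is needed next: bond orders are Wiberg bond orders in the IAO basis and charges are IAO charges, at B3LYP-D3(BJ)/def2-SVP on the data set's geometries. On how much of each bond is present, the calculation gives a C7-O3 bond order of 0.50 at the transition state and a C7-C9 bond order of 0.32. Expressed as shares of the change, C7-O3 has made 50% of its change in bond order, and C7-C9 has made 66% of its change in bond order. The two bonds of the ketone unit are the remaining members of the ring, and for them the calculation gives a C1-C9 bond order of 1.33 and a C1-O3 bond order of 1.33. As to which side the structure resembles, on average the two forming and breaking bonds stand at 58% of their change in bond order, and the saddle point is central.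

How is charge spread over the three atoms that hold the amide carbon? The calculation gives a charge of 0.52 e on C7 at the transition state, with a charge of -0.12 e on C9 and a charge of -0.41 e on O3.

The energies come next, and their convention has to be stated: what follows is electronic energy at B3LYP-D3/TZVP in the gas phase wherever nothing else is named, with each barrier counted from the reactant as the data set optimised it on its own. The energies are the RGD1 data set's own, at B3LYP-D3/TZVP; the set assigned the saddle point to this reaction with a trained classifier and reports no path followed from it at a DFT level; bond orders and charges are ours, at B3LYP-D3(BJ)/def2-SVP on the data set's geometries. How high is the climb through a four-membered ring of this kind? The calculation gives a barrier of 66.2 kcal/mol in electronic energy at B3LYP-D3/TZVP in the gas phase (above the reactant as the data set optimised it on its own). For the comparison of the two sides it gives a reaction energy of 8.2 kcal/mol in electronic energy at B3LYP-D3/TZVP in the gas phase (between the molecules of the two sides, each as the data set optimised it on its own). For the way back, from oxygen to carbon, it gives a 58.0 kcal/mol reverse barrier in electronic energy at B3LYP-D3/TZVP in the gas phase (above the product as the data set optimised it on its own).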